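`O=c1o[cH:5][cH:6][cH:4][cH:3]1.CCOC(=O)/[CH:2]=[CH:1]/C>>CCOC(=O)[C@@H:2]1[C@H:3]2C(=O)O[C@H:5]([CH:6]=[CH:4]2)[C@H:1]1C`

`O=c1o[cH:5][cH:6][cH:4][cH:3]1.C/[CH:2]=[CH:1]/C>>C[C@@H:2]1[C@H:3]2C(=O)O[C@H:5]([CH:6]=[CH:4]2)[C@H:1]1C`

The two reactions shown share their class: either one, taken from left to right as drawn, is a Diels-Alder reaction of a 2-pyrone with an alkene.

The two structures differ in a single group on C2: the ethoxycarbonyl member has an ethoxycarbonyl group on that atom, the methyl member a methyl group. On the left-hand side of each reaction stand two separate molecules: the pyrone, with ring carbons C3, C4, C6 and C5, and an open-chain alkene whose double bond joins C2 and C1. On the right-hand side stands one molecule, a bicyclic lactone. Its carbon ring has six members, and the lactone link of the former pyrone bridges that ring. The right-hand side of both reactions has two bonds that the left-hand side lacks. C3-C2 forms, joining the ring carbon next to the lactone carbonyl to the alkene carbon with the changed group. C5-C1 forms, joining the ring carbon next to the ring oxygen to the other alkene carbon. As drawn, C2-C1, C3-C4 and C6-C5 each drop to a single bond, and C4-C6 rises to a double bond. On each side the changed group sits directly on an atom whose bonds change: on the left on the alkene carbon C2, on the right on C2 as a member of the carbon ring.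

For both members the reaction energy is taken between the separate, relaxed molecules of the two sides, right-hand side less left-hand side; the reaction energies compared are electronic ones, from the single level B3LYP-D3(BJ)/def2-SVP; the same structures, those optimised in the gas phase, are used in both media; a difference of 1.0 kcal/mol or less is too close to call; above that, the lower reaction energy is the more negative or less positive one.

The reaction energies in the gas phase are -23.5 kcal/mol (the ethoxycarbonyl member) and -25.1 kcal/mol (the methyl member), so that the methyl member lies 1.6 kcal/mol lower.

Taken in a conductor-like polarizable continuum model of toluene, the reaction energy is -22.7 kcal/mol in the ethoxycarbonyl member's case and -24.9 kcal/mol in the methyl member's: the methyl member is lower in reaction energy by 2.2 kcal/mol.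

The difference, the methyl member's reaction energy less the ethoxycarbonyl member's, is what a formal exchange would cost or give: the methyl member's reaction forwards together with the ethoxycarbonyl member's backwards.

The shifts from the gas phase to the conductor-like model of toluene are +0.8 kcal/mol (the ethoxycarbonyl member) and +0.2 kcal/mol (the methyl member); the difference between the two changes by 0.6 kcal/mol, from -1.6 kcal/mol to -2.2 kcal/mol.

Within the class (178 counted pairs from 125 reactions), by size, reaction energies shift by 0.5 kcal/mol in the median and differences change by 0.2 kcal/mol; eight in ten differences change by no more than 0.4 kcal/mol; a lower member is named in the gas phase in 124 pairs; in the conductor-like model of toluene that member stays lower in 120, gives way in none, and the call is too close in 4; this pair was itself counted.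

If the pair is a new one of this class, carry the difference in the gas phase over unchanged; eight times out of ten the difference in the conductor-like model of toluene lies within 0.4 kcal/mol of that; in 120 of the 124 ranked pairs the lower member stays the same; one reaction energy alone shifts by 0.5 kcal/mol in the median, at least double the 0.2 kcal/mol of a difference; the accuracy of the continuum model is not what these counts test.

This pair's own difference changes by 0.6 kcal/mol between the two settings, outside the rule's 0.4 kcal/mol; the ranking is the same both times: the methyl member lies lower in the gas phase and in the conductor-like model of toluene.

How often such an estimate holds was counted on some computed cases of the class; for further cases it may hold less often.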